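The step on my page: `c1ccc(c2c1N(C(=O)C2=O)C[N:9]1CCCCC1)Br.C=C[CH2:7][Br:2]>>c1c(Br)c2c(N(C(C2=O)=O)C[N+:9]2([CH2:7]C=C)CCCCC2)cc1.[Br-:2]`.

The substrate carries a saturated six-membered ring made of five carbons and one nitrogen. That nitrogen, N9, has three carbon neighbours, and one of them is a methylene group that joins it to the nitrogen of a fused ring system holding two carbonyl groups and a bromine on its benzene ring. In the allyl bromide, C7 is a methylene carbon that bears Br2 and sits next to the carbon-carbon double bond. Across the arrow N9-C7 forms and C7-Br2 breaks; N9 carries a formal positive charge in the product, and Br2 appears as bromide.

The drawing shows an SN2 attack on an alkyl halide by a tertiary amine.

How high is the barrier to this step? Is it one number or several, and what changes from one to the next?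

To put a figure down I need a convention: counting starts at the isolated molecules, with gas-phase electronic energy, except where stated. The source of both energies and geometries is a neural network potential named OrbMol v2. The calculation gives this step a barrier that comes to 22.5 kcal/mol above the isolated molecules, in electronic energy. The barrier belongs to one initial conformer.

What about free energy, the kind of number I plan a reaction around? Here the soft vibrations get special treatment: after Grimme, each vibration's entropy lies between that of a harmonic oscillator and that of a free rotor, closer to the rotor the softer the vibration, while zero-point energy and enthalpy stay harmonic. On this footing this step has a barrier that comes to 37.5 kcal/mol above the separated molecules, in free energy (low modes after Grimme, 1 atm and 298 K). The barrier counted from the separated molecules climbs by 15.0 kcal/mol as free energy replaces electronic energy.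

Now the zero of the count. Where does the count begin? Shift the zero and the same saddle point carries a barrier that comes to 28.1 kcal/mol above the complex of the two partners, in electronic energy. Counting from the two partners' complex instead of the separated molecules adds 5.6 kcal/mol to the electronic barrier. The free-energy counterpart on that zero is a barrier that comes to 30.6 kcal/mol above the complex of both partners, in free energy. The potential approximates ωB97M-V/def2-TZVPD.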